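`C/[N+:2]([CH2-:6])=[CH:3]\C.C/[CH:8]=[CH:9]\OC(F)(F)F`

We start with a ring of five atoms on the board: N2, C3 and C6 from one molecule, C8 and C9 from the other. The two molecules are `C/[N+:2]([CH2-:6])=[CH:3]\C` and `C/[CH:8]=[CH:9]\OC(F)(F)F`. As drawn, N2 carries the positive charge and C6 the negative one, while C8 bears a methyl group and C9 the oxygen of the trifluoromethoxy group.

The two ends of the one molecule have to meet the two ends of the other, and we can pair them in two ways. We write the one pairing as `C/[N+:2]([CH2-:6])=[CH:3]\C.C/[CH:8]=[CH:9]\OC(F)(F)F>>C[N:2]1[CH2:6][C@H:9](OC(F)(F)F)[C@H:8](C)[C@H:3]1C`. Here C3-C8 forms and C6-C9 forms. We write the other pairing as `C/[N+:2]([CH2-:6])=[CH:3]\C.C/[CH:8]=[CH:9]\OC(F)(F)F>>C[N:2]1[CH2:6][C@@H:8](C)[C@@H:9](OC(F)(F)F)[C@@H:3]1C`. Here C3-C9 forms and C6-C8 forms. In both pairings N2-C3 drops to a single bond, and the bond between C8 and C9 drops to a single bond as well.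

Each pairing then goes by two names. Path 2 is exo and leads to `C[C@H]1[C@@H](OC(F)(F)F)CN(C)[C@@H]1C`, and path 1 is endo and leads to `C[C@H]1[C@@H](C)N(C)C[C@H]1OC(F)(F)F`. On the other pairing, path 4 is exo and leads to `C[C@@H]1CN(C)[C@@H](C)[C@@H]1OC(F)(F)F`, and path 3 is endo and leads to `C[C@@H]1CN(C)[C@H](C)[C@@H]1OC(F)(F)F`.

So we have four questions on the board. How far have the new bonds come at each transition state? Does one new bond run ahead of its partner? What barrier does each path have? Can we name one path out of the four?

We need two conventions. By bond order is meant the Wiberg bond order in the IAO basis, by charge the IAO charge, at B3LYP-D3(BJ)/def2-SVP. Now for the energies: unless something else is named, an energy here is an electronic energy at ωB97M-V/def2-TZVP on geometries from B3LYP-D3(BJ)/def2-SVP in the gas phase and a barrier is counted from the separated molecules.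

On path 2 we watch C3-C8 and C6-C9 close. The two forming bonds have made 17% of their change in bond order on average at the transition state of path 2, and at the transition state of path 2, C3-C8 and C6-C9 are about equally far along. The same structure has a synchronicity of 0.99 at the transition state of path 2. Path 2 has a barrier on path 2 of -2.4 kcal/mol in electronic energy above the separated molecules at ωB97M-V/def2-TZVP//B3LYP-D3(BJ)/def2-SVP in the gas phase.

Path 4 takes us to the other pairing, still exo. C6-C8 and C3-C9 are about equally far along at the transition state of path 4, and the two forming bonds have made 15% of their change in bond order on average at the transition state of path 4. The optimised structure has a synchronicity of 0.96 at the transition state of path 4. Path 4 shows a barrier on path 4 of -2.8 kcal/mol in electronic energy above the separated molecules at ωB97M-V/def2-TZVP//B3LYP-D3(BJ)/def2-SVP in the gas phase.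

With path 1 we return to C3-C8 and C6-C9, now endo. The two forming bonds have made 21% of their change in bond order on average at the transition state of path 1, and at the transition state of path 1, C6-C9 and C3-C8 are about equally far along. We read off a synchronicity of 0.97 at the transition state of path 1. Path 1 comes to a barrier on path 1 of -1.8 kcal/mol in electronic energy above the separated molecules at ωB97M-V/def2-TZVP//B3LYP-D3(BJ)/def2-SVP in the gas phase.

Path 3 closes C6-C8 and C3-C9, again endo. The two forming bonds have made 19% of their change in bond order on average at the transition state of path 3, and at the transition state of path 3, C6-C8 and C3-C9 are about equally far along. Its saddle point has a synchronicity of 0.94 at the transition state of path 3. Path 3 has a barrier on path 3 of -2.9 kcal/mol in electronic energy above the separated molecules at ωB97M-V/def2-TZVP//B3LYP-D3(BJ)/def2-SVP in the gas phase.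

All four barriers now stand side by side, and the calculation spans them with a range of 1.1 kcal/mol between the lowest and the highest value of the barrier in electronic energy above the separated molecules at ωB97M-V/def2-TZVP//B3LYP-D3(BJ)/def2-SVP in the gas phase in the series. Let us set path 3 against path 1: the barrier in electronic energy above the separated molecules at ωB97M-V/def2-TZVP//B3LYP-D3(BJ)/def2-SVP in the gas phase on path 3, -2.9 kcal/mol, is lower than that on path 1, -1.8 kcal/mol. Next we set it against path 2: the barrier in electronic energy above the separated molecules at ωB97M-V/def2-TZVP//B3LYP-D3(BJ)/def2-SVP in the gas phase on path 3, -2.9 kcal/mol, and that on path 2, -2.4 kcal/mol, are about the same. That leaves path 3 and path 4 to look at. The barrier in electronic energy above the separated molecules at ωB97M-V/def2-TZVP//B3LYP-D3(BJ)/def2-SVP in the gas phase of path 3 and that of path 4 lie 0.1 kcal/mol apart, which counts as about the same. Path 3 and path 4 lie too close to name a winner.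

Where do these saddle points stand along their paths? The transition state is early in all four paths. And what do they put on C6? The exo paths show C6 with a charge of -0.32 e at the transition state of path 2 and C6 with a charge of -0.34 e at the transition state of path 4. The endo paths show C6 with a charge of -0.30 e at the transition state of path 1 and C6 with a charge of -0.32 e at the transition state of path 3.

That leaves the product side of the board. In rising order of the reaction energy in electronic energy between the separate, relaxed molecules of the two sides at ωB97M-V/def2-TZVP//B3LYP-D3(BJ)/def2-SVP in the gas phase: path 2, -79.3 kcal/mol, and path 4, -79.3 kcal/mol, about the same; path 3, -77.9 kcal/mol, and path 1, -77.2 kcal/mol, about the same.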